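`C1CC1[C:1]#[N+:4][O-:7].O=C/[CH:9]=[CH:2]/Cl`

Five atoms make up the ring at the saddle point: C1, N4 and O7 from `[O-][N+]#CC1CC1`, C2 and C9 from `O=C/C=C/Cl`. Note to self: get the connectivity right before touching any energy.

The whole step is `C1CC1[C:1]#[N+:4][O-:7].O=C/[CH:9]=[CH:2]/Cl>>O=C[C@H:9]1[O:7][N:4]=[C:1](C2CC2)[C@@H:2]1Cl`. In the first molecule C1 carries the cyclopropyl group and is triply bonded to N4, which bears the formal positive charge; O7 at the end bears the negative one. In the second molecule C2 carries the chlorine and C9 carries the aldehyde group. C1-C2 forms and O7-C9 forms. C1-N4 drops to a double bond. C2-C9 drops to a single bond. The product `O=C[C@H]1ON=C(C2CC2)[C@@H]1Cl` is a five-membered heterocycle with the cyclopropyl group, the chlorine and the aldehyde group on three neighbouring ring carbons. At the saddle point the aldehyde's carbonyl group lies s-cis to the reacting C2-C9 double bond.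

The saddle point and the minima on both sides were optimised at B3LYP-D3(BJ)/def2-SVP; each other level is a single point on those geometries. Convention for everything below: the level is B3LYP-D3(BJ)/def2-SVP in the gas phase and the energies are given in electronic energy, unless something else is named; a barrier is counted from the separated molecules.

Questions to keep open. What does going to each other level do to the barrier? Which way, and by how much? How high is the barrier at each one?

Shifts come before the barriers themselves, starting with the level whose name is closest to the geometry's own: set against B3LYP-D3(BJ)/def2-SVP, B3LYP/6-31G(d)//B3LYP-D3(BJ)/def2-SVP raises the barrier, counted from the separated molecules, by 7.2 kcal/mol, both in electronic energy in the gas phase. For the next name on my list, set against B3LYP-D3(BJ)/def2-SVP, M06-2X/6-311+G(d,p)//B3LYP-D3(BJ)/def2-SVP raises the barrier, counted from the separated molecules, by 5.9 kcal/mol, both in electronic energy in the gas phase. Then the two related names, taken one at a time: set against B3LYP-D3(BJ)/def2-SVP, ωB97X-D/def2-SVP//B3LYP-D3(BJ)/def2-SVP raises the barrier, counted from the separated molecules, by 3.9 kcal/mol, both in electronic energy in the gas phase. And for the other one, set against B3LYP-D3(BJ)/def2-SVP, ωB97M-V/def2-TZVP//B3LYP-D3(BJ)/def2-SVP raises the barrier, counted from the separated molecules, by 5.3 kcal/mol, both in electronic energy in the gas phase.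

Now the barriers, same order. The geometry's own level has a barrier of 5.3 kcal/mol in electronic energy above the separated molecules at B3LYP-D3(BJ)/def2-SVP in the gas phase. The single points then yield a barrier of 12.4 kcal/mol in electronic energy above the separated molecules at B3LYP/6-31G(d)//B3LYP-D3(BJ)/def2-SVP in the gas phase. Next on the list stands a barrier of 11.2 kcal/mol in electronic energy above the separated molecules at M06-2X/6-311+G(d,p)//B3LYP-D3(BJ)/def2-SVP in the gas phase. After it I have a barrier of 9.2 kcal/mol in electronic energy above the separated molecules at ωB97X-D/def2-SVP//B3LYP-D3(BJ)/def2-SVP in the gas phase. To close the barriers, the calculation finds a barrier of 10.6 kcal/mol in electronic energy above the separated molecules at ωB97M-V/def2-TZVP//B3LYP-D3(BJ)/def2-SVP in the gas phase.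

Reaction energies, for two of the levels. With the geometry's own level the step has a reaction energy in electronic energy between the separate, relaxed molecules of the two sides at B3LYP-D3(BJ)/def2-SVP in the gas phase that comes to -39.0 kcal/mol. The other one I want on hand is a reaction energy in electronic energy between the separate, relaxed molecules of the two sides at ωB97M-V/def2-TZVP//B3LYP-D3(BJ)/def2-SVP in the gas phase that comes to -46.0 kcal/mol.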